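At the reactant end of the path stand two molecules, `ClC#[N+][N-]c1ccccc1` and `C#Cc1ccco1`. With labels on the reacting atoms, the whole step is `Cl[C:5]#[N+:9][N-:2]c1ccccc1.c1coc([C:3]#[CH:4])c1>>Cl[c:5]1[n:9][n:2](-c2ccccc2)[c:3](-c2ccco2)[cH:4]1`. Chlorine is bonded to C5, and C5 is triple-bonded to N9, which carries a formal positive charge. N9 is bonded to N2, which carries a formal negative charge and the phenyl group. In the alkyne, C3 bears the furan ring and is triple-bonded to C4, which bears a hydrogen.

The step drawn here, read from left to right, is a 1,3-dipolar cycloaddition of a nitrile imine to an alkyne.

On the right of the arrow, two bonds have formed, C5-C4 and N2-C3. They close a ring of five atoms, C5, N9, N2, C3 and C4, in which N9 and N2 remain bonded to each other. The drawing fixes which end meets which: C4, with its hydrogen, is joined to C5, with its chlorine, and C3, with the furan ring, is joined to N2, with the phenyl group. Every atom on the left reappears on the right, and the ring as drawn carries no formal charge.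

Some conventions apply from here on. By bond order is meant the Wiberg bond order in the IAO basis, by charge the IAO charge. Barriers are counted from the complex of the two partners; unless something else is named they are given in electronic energy, in the gas phase, at B3LYP-D3(BJ)/def2-SVP.

The drawing leaves the course of the path open. Where along it does the transition state lie? The transition state lies at 12% of the stretch of the path in which the bonds change. How far have the bond changes come at that point? Judged by how far the bond changes have come at the transition state, 11% on average (under 40% early, over 60% late), the transition state is early; the per cent of the stretch says where it lies on the way, which is another measure. How high does the transition state stand? The calculation finds a barrier in electronic energy above the complex of the two partners at B3LYP-D3(BJ)/def2-SVP in the gas phase that comes to 6.6 kcal/mol. Beside it stands a barrier in electronic energy above the complex of the two partners at ωB97M-V/def2-TZVP//B3LYP-D3(BJ)/def2-SVP in the gas phase that comes to 9.7 kcal/mol.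

The atoms to look at next are C5 and C4, then N2 and C3. At 25% of the stretch of the path in which the bonds change the electronic energy at B3LYP-D3(BJ)/def2-SVP in the gas phase is 4.3 kcal/mol above the complex of the two partners, with C5-C4 at 2.10 Å (bond order 0.42), N2-C3 at 2.60 Å (0.18).

Do the two new bonds change together or one after the other? Along the path N2-C3 lags behind C5-C4. For each bond taken alone, C5-C4 reaches half of its change at 35% of the stretch of the path in which the bonds change, and N2-C3 reaches half of its change at 67% of that stretch. Along the path the bonds change in one stage.

Then C5-C4 and N2-C3 come up once more. At 98% of the stretch of the path in which the bonds change the electronic energy at B3LYP-D3(BJ)/def2-SVP in the gas phase is 82.5 kcal/mol below the complex of the two partners, with C5-C4 at 1.44 Å (bond order 1.25), N2-C3 at 1.49 Å (1.12).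

The point at 98% of that stretch is not the path's end: its energy stands 21.9 kcal/mol above the minimum at the product end of the path. The calculation assigns the step a reaction energy in electronic energy between the minima at the two ends of the path at B3LYP-D3(BJ)/def2-SVP in the gas phase that comes to -104.4 kcal/mol.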